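The bonds to be made in `C=C[N:5]=[N+:6]=[N-:2].CC[C:7]#[C:1]C(=O)OC>>C=C[n:5]1[n:6][n:2][c:7](CC)[c:1]1C(=O)OC` are N5-C1 and N2-C7. The step drawn here, read from left to right, is a 1,3-dipolar cycloaddition of an azide to an alkyne.

Which bonds have to be given up? As drawn, no pair of atoms joined on the left comes apart on the right. N5-N6, N6-N2 and C1-C7 all stay as links in the product's aromatic ring, yet none stays as it is drawn on the left: N5-N6 and N6-N2 are double bonds within the azide, and C1-C7 is the triple bond of the alkyne.

What sits at the reacting atoms? The azide is a chain of three nitrogen atoms, N5, N6 and N2. N5 carries a vinyl group, N6 in the middle bears the formal positive charge, and N2 at the end bears the formal negative charge and has no substituent. In the alkyne, C7 carries an ethyl group and C1 carries a methyl ester group, joined through its carbonyl carbon. Neither alkyne carbon bears a hydrogen atom.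

Which end of the azide meets which end of the alkyne? The vinyl-bearing N5 is joined to the ester-bearing C1, and the bare terminal N2 is joined to the ethyl-bearing C7.

What is new in the product? A five-membered ring of three nitrogen atoms and two carbon atoms, closed by N5-C1 and N2-C7. The vinyl group on N5 and the ester group on C1 now stand on neighbouring ring atoms, the ethyl group on C7 stands next to N2, and the formal charges of the azide are gone from the drawing.

Barriers from the separated molecules, in electronic energy, in the gas phase, on geometries optimised at B3LYP-D3(BJ)/def2-SVP. Between B3LYP/def2-SVP and B3LYP-D3(BJ)/def2-SVP this step's barrier moves by -6.5 kcal/mol: from 17.9 kcal/mol to 11.4 kcal/mol. In its class, 131 steps computed alike, the same change comes to -6.6 kcal/mol in the median and to between -8.0 kcal/mol and -5.2 kcal/mol in eight of ten: this step lies inside that span. The barrier at B3LYP/def2-SVP with the class's median added came within 1.4 kcal/mol of the barrier at B3LYP-D3(BJ)/def2-SVP in eight of ten or more of these steps: allow for as much on a next step of the class. For this step too the sum came within the allowance: 11.3 kcal/mol, 0.1 kcal/mol from its barrier at B3LYP-D3(BJ)/def2-SVP; without the median added the miss is 6.5 kcal/mol; this step is not among the 131 steps counted.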